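The forecaster could see the drawn structures, the list of bonds that change, and the method to be used. It could see no energy, no distance and no geometry of the saddle point. The starting material is `C/[C-:1]=[NH+:8]\[N:7](C)[CH2:6][CH3:2]`. As drawn, C1 carries a formal negative charge and its neighbour N8 a formal positive one, and N8 is joined to the amine nitrogen N7. N7 bears a methyl group and an ethyl group, and that ethyl group is C6 with its methyl carbon C2. The products are two neutral imines, `C[N:7]=[CH2:6]` and `C[C:1](=[NH:8])[CH3:2]`. To get there, C2-C1 forms, C6-C2 breaks and N7-N8 breaks, while C6-N7 rises to a double bond. In plain words, a methyl group moves from one carbon to another and the molecule falls into two parts.

The forecaster reasoned that the cost would lie in moving a saturated methyl carbon between two carbon ends. It pictured the methyl group as partly bonded to both carbons at the top of the hill, and it thought that carbon groups would be poor at such bridging compared with hydrogen. The nitrogen-nitrogen bond was expected to stretch along with the transfer. On the energy side the forecaster expected a high barrier despite a product side that it judged to be favourable. For the geometry it expected the two partial bonds to the methyl carbon to be stretched to equal lengths, since it mistakenly thought the two carbon ends should be alike in character, when in fact C1 starts as a formally negative, carbene-like carbon and C6 as a neutral, saturated one. With the nitrogen-nitrogen bond pictured as only partly broken, the forecaster expected a transition state in the middle of the path.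

Now to the calculated geometry, beginning with the bond being made. The optimised saddle point has C2-C1 measuring 2.36 Å at the transition state, and the forecast of 2.15 Å for C2-C1 came out 0.21 Å too short. The bond that the methyl group gives up starts with C6-C2 measuring 1.52 Å at the reactant end of the path, and at the top of the path the calculation finds C6-C2 measuring 2.05 Å at the transition state. For this bond, the forecast of 2.15 Å for C6-C2 came out 0.10 Å too long, which counts as a hit. The nitrogen-nitrogen link shows N7-N8 measuring 2.12 Å.

How far has each bond come by then? A word on definitions: charges are IAO charges and bond orders are Wiberg bond orders in the IAO basis, at B3LYP-D3(BJ)/def2-SVP. By that count, N7-N8 has made 75% of its change in bond order at the transition state, C6-C2 has made 45% of its change in bond order and C2-C1 has made 27% of its change in bond order. Over all of them, the three forming and breaking bonds have made 49% of their change in bond order on average. The blind forecast that the transition state would be central holds: the transition state is central.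

That leaves the height of the hill. On conventions, what follows is electronic energy at ωB97M-V/def2-TZVP on geometries from B3LYP-D3(BJ)/def2-SVP in the gas phase wherever nothing else is named, with each barrier counted from the minimum at the reactant end of the path. The step comes with a reaction energy of -42.0 kcal/mol in electronic energy between the minima at the two ends of the path at ωB97M-V/def2-TZVP//B3LYP-D3(BJ)/def2-SVP in the gas phase. The climb to the saddle point comes out as a 70.4 kcal/mol barrier in electronic energy above the minimum at the reactant end of the path at ωB97M-V/def2-TZVP//B3LYP-D3(BJ)/def2-SVP in the gas phase. Concerning that height, the blind forecast of 52.0 kcal/mol for the barrier in electronic energy above the minimum at the reactant end of the path at ωB97M-V/def2-TZVP//B3LYP-D3(BJ)/def2-SVP in the gas phase came out 18.4 kcal/mol too low.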